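`C=[C:5](O)[C:9](=O)/[C:4](O)=[C:2](\C)N`

Question: what does replacing the hydrogen on C5 by a hydroxy group do to the barrier of this shift, and what do the two saddle points look like side by side?

Read the structures as drawn. The hydroxy member is `C=[C:5](O)[C:9](=O)/[C:4](O)=[C:2](\C)N` and gives `C=[C:5](O)[C@@:2](C)(N)[C:4](O)=[C:9]=O`; the hydrogen member is `C=[CH:5][C:9](=O)/[C:4](O)=[C:2](\C)N` and gives `C=[CH:5][C:2](C)(N)[C:4](O)=[C:9]=O`. In both reactants C5 belongs to a terminal alkene and is bonded to the carbonyl carbon C9. C9 is bonded to C4, which bears a hydroxy group, and C4 is doubly bonded to C2, which bears a methyl and an amino group. Between reactant and product C9-C5 breaks and C5-C2 forms. The four reacting atoms C5, C9, C4 and C2 make a ring of four at the saddle point. In the product C4-C2 drops to a single bond, and C9-C4 rises to a double bond. The varied group stands directly on C5, the atom that gives up one bond and takes up another.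

From the structures alone, the forecaster reasoned that C5 would take on positive character while bonded partly to both C9 and C2. It reasoned that an oxygen lone pair on C5 could donate into that centre, and that this help would be weaker in the reactant. The forecaster judged that the added size of the hydroxy group next to C2 would cost something, but it thought this cost would weigh little against the electronic help.

Now the energies: barriers are counted from the reactant as the data set optimised it on its own; unless something else is named they are given in electronic energy, in the gas phase, at B3LYP-D3/TZVP. The energies are the RGD1 data set's own, at B3LYP-D3/TZVP; the set assigned each saddle point to its reaction with a trained classifier and reports no path followed from any of them at a DFT level; bond orders and charges are ours, at B3LYP-D3(BJ)/def2-SVP on the data set's geometries. On what the change does to the barrier, the calculation gives that the barrier in electronic energy at B3LYP-D3/TZVP in the gas phase (above the reactant as the data set optimised it on its own) of the hydroxy member lies 3.6 kcal/mol below that of the hydrogen member. On the two barriers themselves: the blind forecast that the hydroxy member would have the lower barrier holds: the barrier in electronic energy at B3LYP-D3/TZVP in the gas phase (above the reactant as the data set optimised it on its own) for the hydroxy member, 68.2 kcal/mol, is lower than that for the hydrogen member, 71.8 kcal/mol. On the size of the gap: the blind forecast of 3.0 kcal/mol for the gap by which the hydroxy member would lie below the other, both barriers taken in electronic energy at B3LYP-D3/TZVP in the gas phase (above the reactant as the data set optimised it on its own), came out 0.6 kcal/mol too small, which counts as a hit.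

Next, the two saddle points; the bond orders are of Wiberg's kind, in the IAO basis, at B3LYP-D3(BJ)/def2-SVP on the data set's geometries. The group stands on C5, and the bond that C5 gives up is the one to ask about. For it the calculation gives that the share of its change in bond order that C9-C5 has made at the transition state of the hydroxy member, 55%, is larger than that at the transition state of the hydrogen member, 48%. Then comes the bond that C5 takes up: the share of its change in bond order that C2-C5 has made at the transition state of the hydrogen member, 46%, and the share of its change in bond order that C5-C2 has made at the transition state of the hydroxy member, 43%, are about the same. Averaged over both bonds, the mean share of their change in bond order that the two forming and breaking bonds have made at the transition state of the hydrogen member, 47%, and that at the transition state of the hydroxy member, 49%, are about the same, and the transition state is central in both members. On how evenly the two bonds change: the synchronicity at the transition state of the hydrogen member, 0.99, is larger than that at the transition state of the hydroxy member, 0.88. What remains is the product side, where the calculation gives that the reaction energy in electronic energy at B3LYP-D3/TZVP in the gas phase (between the molecules of the two sides, each as the data set optimised it on its own) for the hydrogen member, 29.6 kcal/mol, is higher than that for the hydroxy member, 24.3 kcal/mol.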